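In `COC(OC)[C:7]([O:8][CH2:1][C:3]#[CH:6])=[CH2:9]>>COC(OC)[C:7](=[O:8])[CH2:9][CH:6]=[C:3]=[CH2:1]` the bond C9-C6 has to form and the bond O8-C1 has to break. C9 is the methylene end of the enol ether double bond, C6 is the terminal carbon of the alkyne, and O8 joins C7 to the propargylic carbon C1. Other bonds of the chain C9, C7, O8, C1, C3, C6 change as well: C7-O8 rises to a double bond, C9-C7 drops to a single bond, C1-C3 rises to a double bond, and C3-C6, drawn triple on the left, is drawn double on the right. At the transition state the reacting atoms form a ring of six atoms. The step drawn here, read from left to right, is a propargyl Claisen-type [3,3]-sigmatropic rearrangement to an allene.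

How high is the climb to that saddle point? One and the same structure can be quoted with several correct numbers. Which kind of energy is meant, and from which zero is it counted?

Throughout, barriers are counted from the reactant at its lowest located minimum; unless something else is named they are given in electronic energy, in the gas phase, at ωB97M-V/def2-TZVP//B3LYP-D3(BJ)/def2-SVP. Bare electronic energy places the saddle point at a barrier of 28.8 kcal/mol in electronic energy above the reactant at its lowest located minimum at ωB97M-V/def2-TZVP//B3LYP-D3(BJ)/def2-SVP in the gas phase. The vibrations enter with the next kind of energy, where the calculation arrives at a barrier of 27.2 kcal/mol in electronic energy with zero-point energy above the reactant at its lowest located minimum at ωB97M-V/def2-TZVP//B3LYP-D3(BJ)/def2-SVP in the gas phase. The enthalpy of activation is the enthalpy difference between the transition state and the reactant: the electronic energy difference corrected for zero-point energy and for thermal motion. For this quantity the saddle point stands at a barrier of 26.9 kcal/mol in enthalpy above the reactant at its lowest located minimum at ωB97M-V/def2-TZVP//B3LYP-D3(BJ)/def2-SVP in the gas phase. The shift can also be stated on its own: going from electronic energy to enthalpy at B3LYP-D3(BJ)/def2-SVP in the gas phase lowers the barrier, counted from the reactant at its lowest located minimum, by 1.9 kcal/mol. Free energy in the harmonic treatment places it at a barrier of 27.5 kcal/mol in free energy (harmonic, 1 atm) above the reactant at its lowest located minimum at ωB97M-V/def2-TZVP//B3LYP-D3(BJ)/def2-SVP in the gas phase. With the low modes handled separately, the calculation has a barrier of 27.5 kcal/mol in free energy (low modes after Grimme, 1 atm) above the reactant at its lowest located minimum at ωB97M-V/def2-TZVP//B3LYP-D3(BJ)/def2-SVP in the gas phase. Does the standard state move the number in turn? At the other standard state the saddle point stands at a barrier of 27.5 kcal/mol in free energy (low modes after Grimme, 1 M) above the reactant at its lowest located minimum at ωB97M-V/def2-TZVP//B3LYP-D3(BJ)/def2-SVP in the gas phase.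

The zero needs a word of its own. The minimum at the reactant end of the path is a separate starting point, and counting from it yields a barrier of 28.8 kcal/mol in electronic energy above the minimum at the reactant end of the path at ωB97M-V/def2-TZVP//B3LYP-D3(BJ)/def2-SVP in the gas phase.

Where does the step lead? The geometry level has a -26.0 kcal/mol reaction energy in electronic energy between the minima at the two ends of the path at B3LYP-D3(BJ)/def2-SVP in the gas phase. The path ends with a -24.2 kcal/mol reaction energy in electronic energy between the minima at the two ends of the path at ωB97M-V/def2-TZVP//B3LYP-D3(BJ)/def2-SVP in the gas phase.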